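`C[CH:1]([O:3][CH:5]=[CH2:2])[NH2:4]`

Start with the drawing. C1 carries a methyl group, the amino nitrogen N4 and the oxygen O3. O3 also bears a vinyl group, with C5 on the oxygen and C2 as the methylene end. The step as drawn: `C[CH:1]([O:3][CH:5]=[CH2:2])[NH2:4]>>[CH2:5]1[O:3][CH2:2]1.[H]/[N:4]=[CH:1]\C`.

I read the changes off that. C5-H4 forms and C2-O3 forms. H4-N4 breaks and O3-C1 breaks. C1-N4 rises to a double bond. C2-C5 drops to a single bond. That makes two bonds formed and two broken. O3, C2 and C5 end up in a three-membered ring. The reacting atoms form a ring of six atoms at the transition state.

What would one expect from this? The forecaster reasoned that closing a three-membered ring and giving up the carbon-oxygen bond at C1 should make the step endothermic. It expected a barrier above those of ordinary rearrangements. It reasoned that an endothermic step would put the transition state late, with O3-C1 largely broken. The forecaster pictured the hydrogen transfer to C5 as a short, light-atom motion that should come early. It expected C2-O3 to complete afterwards, with the oxygen having to rotate toward C2. It concluded that this separation would give the path two stages.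

Now I follow the path itself, from the reactant end. What follows is electronic energy at B3LYP-D3(BJ)/def2-SVP in the gas phase wherever nothing else is named, with each barrier counted from the minimum at the reactant end of the path. Bond orders are Wiberg bond orders in the IAO basis. I commit to four bonds as my gauges: C5-H4, C2-O3, H4-N4 and O3-C1. 1% into the stretch of the path in which the bonds change, the electronic energy at B3LYP-D3(BJ)/def2-SVP in the gas phase stands at 33.1 kcal/mol above the minimum at the reactant end of the path; C5-H4 is 1.94 Å long (bond order 0.05), C2-O3 is 2.18 Å long (0.11), H4-N4 is 1.04 Å long (0.87), O3-C1 is 1.64 Å long (0.77).

Where does the transition state lie? The transition state lies at 39% of the stretch of the path in which the bonds change. How high does it stand? The calculation finds a barrier in electronic energy above the minimum at the reactant end of the path at B3LYP-D3(BJ)/def2-SVP in the gas phase that comes to 90.5 kcal/mol. Beside it stands a barrier in electronic energy above the minimum at the reactant end of the path at ωB97M-V/def2-TZVP//B3LYP-D3(BJ)/def2-SVP in the gas phase that comes to 98.1 kcal/mol. For the height: the blind forecast of 55.0 kcal/mol for the barrier in electronic energy above the minimum at the reactant end of the path at B3LYP-D3(BJ)/def2-SVP in the gas phase came out 35.5 kcal/mol too low. On the place of the saddle, the blind forecast that the transition state would be late does not hold: judged by how far the bond changes have come, the transition state is central.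

Which bonds move as a pair? Along the path H4-N4 and C5-H4 change together. What of the two forming bonds, C5-H4 and C2-O3? The blind forecast that C5-H4 would change before C2-O3 along the path stays open: the calculation does not settle it. And the shape of the whole path? The forecast that the path would run in two stages does not hold: the path runs in one stage.

Then I read C2-O3 and O3-C1 once more. 98% into the stretch of the path in which the bonds change, the electronic energy at B3LYP-D3(BJ)/def2-SVP in the gas phase stands at 46.7 kcal/mol above the minimum at the reactant end of the path; C5-H4 is 1.09 Å long (bond order 0.89), C2-O3 is 1.56 Å long (0.89), H4-N4 is 1.93 Å long (0.05), O3-C1 is 2.33 Å long (0.06). At 98% of that stretch the path is not yet at its end: the energy there lies 15.4 kcal/mol above the minimum at the product end of the path. The calculation gives a reaction energy of 31.3 kcal/mol in electronic energy between the minima at the two ends of the path at B3LYP-D3(BJ)/def2-SVP in the gas phase.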